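Which groups sit on the reacting atoms, and which sit next to them? Read them off the drawing: `CCOC(=O)C1(C)CC[C:9](=[O+:4][O-:3])CC1>>CCOC(=O)C1(C)CC[C:9]2(CC1)[O:4][O:3]2`. As drawn, from left to right, this step is a closure of a carbonyl oxide to a dioxirane. Start on the left of the arrow. What is this molecule? It is a carbonyl oxide built on a six-membered carbon ring. On either side of C9, two methylene groups separate it from the ring carbon that bears a methyl group and an ethyl ester group. C9 holds a double bond to O4, and O4 holds a single bond to O3. What about charges? O4 bears a formal positive charge and O3 a formal negative charge. C9 and O3 share no bond on this side. And on the right of the arrow? The product is a dioxirane, with a three-membered ring of one carbon and two oxygens that shares one atom with the six-membered ring. C9 is that shared atom. Which bond is new? C9-O3 forms. What becomes of C9-O4? It drops to a single bond. Which bond is gone? None: every pair of atoms bonded on the left is still bonded on the right. The formal charges are absent from the product. The two reaction energies told here are taken between the reactant and the product, each at its lowest located minimum, as the product side's energy less the reactant side's; the class is one in which one molecule becomes another; geometries, harmonic frequencies and energies are all computed at B3LYP-D3(BJ)/def2-SVP in the gas phase. A correction of +0.8 kcal/mol leads from this step's reaction energy of -21.0 kcal/mol in electronic energy to -20.2 kcal/mol with zero-point energy. Zero-point energy is what vibrations hold even at absolute zero, and the correction is its change from the reactant side to the product side; no molecule is gained or lost here, so the correction reflects stiffer or softer vibrations, not more or fewer of them. Whatever the class, over 17,607 computed steps in which one molecule becomes another, the largest with 26 non-hydrogen atoms, the corrections have 0.0 kcal/mol as their median, and four in five of them lie from -0.9 kcal/mol to +1.9 kcal/mol; where no class is known, the rule by the count of molecules adds nothing to the electronic reaction energy; keep a margin of 1.9 kcal/mol. In this class by itself 32 steps are counted: a median correction of +0.6 kcal/mol, with four in five from +0.3 kcal/mol to +0.8 kcal/mol; the step told here stands at the upper end of that range. To estimate the reaction energy with zero-point energy of a further step of this class, add 0.6 kcal/mol to its electronic reaction energy and allow a margin of 0.3 kcal/mol, and at least four in five of the counted corrections lie that near the median; the margins told here describe the correction's spread, not the reaction energy's accuracy. On this step the rule by the count of molecules adds nothing: -21.0 kcal/mol against -20.2 kcal/mol computed, 0.8 kcal/mol apart, inside the count's margin of 1.9 kcal/mol. Worked with the class's median, -21.0 kcal/mol plus 0.6 kcal/mol comes to -20.4 kcal/mol, which lies 0.2 kcal/mol from the computed -20.2 kcal/mol, inside the class's margin of 0.3 kcal/mol; the nearer estimate is the class's.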